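`C/[CH:5]=[CH:3]/[CH:9]=[CH2:8].C[C:7]#[C:4]C#N>>C[C@@H:5]1[CH:3]=[CH:9][CH2:8][C:4](C#N)=[C:7]1C`

`c1ccc(S/[CH:5]=[CH:3]/[CH:9]=[CH2:8])cc1.C[C:7]#[C:4]C#N>>C[C:7]1=[C:4](C#N)[CH2:8][CH:9]=[CH:3][C@H:5]1Sc1ccccc1`

As drawn, from left to right, either reaction is a Diels-Alder reaction with an alkyne as the dienophile.

What stays the same in both reactions is the alkyne and the four-carbon chain of the diene. The alkyne has its triple bond between C4 and C7, with a cyano group on C4 and a methyl group on C7. The diene is an open chain of C8, C9, C3 and C5, with double bonds at C8-C9 and C3-C5 joined through the single bond C9-C3. C8 is a methylene end, and C5 is the other end of the chain.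

In both the methyl member and the phenylthio member, two bonds form: C8-C4 and C5-C7. C8-C9 drops to a single bond, C3-C5 drops to a single bond, and C9-C3 rises to a double bond. C4-C7, triple in the alkyne, is a double bond in the product. No pair of atoms bonded in the reactants comes apart.

The one group that is changed stands on C5, an atom that gains a bond. In the methyl member it is a methyl group; in the phenylthio member it is a sulfur atom bonded to C5 and to a phenyl ring.

Each product is a cyclohexadiene, a ring of six atoms in the order C5, C3, C9, C8, C4, C7. Its C8 is a methylene, and its C5 is a stereocentre bearing the changed group and one hydrogen.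

The energies at both levels rest on the geometries optimised at B3LYP-D3(BJ)/def2-SVP; both members' barriers are counted from the separated molecules; all barriers here are electronic energies in the gas phase; which barrier is the lower is said only for gaps over 1.0 kcal/mol. The methyl member comes to a barrier of 18.7 kcal/mol at B3LYP-D3(BJ)/def2-SVP, the phenylthio member to one of 17.3 kcal/mol, a gap of 1.4 kcal/mol with the phenylthio member as the lower. At B3LYP-D3(BJ)/def2-TZVP, the methyl member has a barrier of 21.0 kcal/mol and the phenylthio member one of 20.3 kcal/mol: 0.7 kcal/mol apart, and so too close to call. With the change of level the methyl member's barrier moves by +2.3 kcal/mol and the phenylthio member's by +3.0 kcal/mol; the gap, the phenylthio member's barrier less the methyl member's, goes from -1.4 kcal/mol to -0.7 kcal/mol: a move of 0.7 kcal/mol. Across 215 counted pairs of 239 reactions in this class, a gap moves by 0.2 kcal/mol in the median where a barrier moves by 2.5 kcal/mol (sizes alone), and by 0.5 kcal/mol or less in eight pairs of ten; of the 138 pairs with a called gap at B3LYP-D3(BJ)/def2-SVP the order is the same at B3LYP-D3(BJ)/def2-TZVP for 124, the other way round for none and too close to call for 14; the class's count takes in this pair too. Turning to a further pair of the class, the estimate of the gap at B3LYP-D3(BJ)/def2-TZVP is the gap at B3LYP-D3(BJ)/def2-SVP, to within 0.5 kcal/mol in eight cases of ten; a single barrier is another matter: its median move, 2.5 kcal/mol, is at least twice the gap's, 0.2 kcal/mol; none of these numbers says how accurate either level is. Here the gap moves by 0.7 kcal/mol, which is beyond the allowance of 0.5 kcal/mol; the order of the two is called at B3LYP-D3(BJ)/def2-SVP and too close to call at B3LYP-D3(BJ)/def2-TZVP.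

How often such an estimate holds was counted on some computed cases of the class; for further cases it may hold less often.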